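`O=[S@:7]1[CH2:3][CH:5]=[CH:1][C@H:6](c2ccc(F)cc2)[O:4]1>>O=[S:7]=[O:4].Fc1ccc(/[CH:6]=[CH:1]/[CH:5]=[CH2:3])cc1`

`O=[N+]([O-])c1cccc([C@H:6]2[CH:1]=[CH:5][CH2:3][S@:7](=O)[O:4]2)c1>>O=[N+]([O-])c1cccc(/[CH:6]=[CH:1]/[CH:5]=[CH2:3])c1.O=[S:7]=[O:4]`

The two reactions drawn here belong to one class: read from left to right, each is a retro-hetero-Diels-Alder loss of sulfur dioxide from a sultine to a diene.

The single change between the two structures is the aryl group on C6, an atom that loses a bond in the reaction: the 4-fluorophenyl member has fluorine on the aryl ring, para to the ring carbon bonded to C6, and the 3-nitrophenyl member has a nitro group on the aryl ring, meta to that ring carbon. The substituent thus stands further off from the reacting atoms, and the rest of the two drawings is the same. Each reactant is a six-membered sultine whose ring runs S7, C3, C5, C1, C6, O4 and back to S7. S7 bears an exocyclic oxygen, C3 is a methylene carbon, C5 and C1 share the ring double bond, and C6 is a methine carbon bonded to O4. In both members two bonds break: C3-S7 and C6-O4. No bond forms between atoms that are unbonded in the sultine. In the same step C3-C5 rises to a double bond, C1-C6 rises to a double bond, C5-C1 drops to a single bond, and O4-S7 rises to a double bond. The products of each member are sulfur dioxide, which holds S7, O4 and the exocyclic oxygen, and an open-chain diene with a terminal methylene at C3 and the aryl group at C6, its C1-C6 double bond drawn trans.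

Gaps of 1.0 kcal/mol or less are left uncalled; either member's barrier starts from the reactant at its lowest located minimum; all barriers here are electronic energies in the gas phase; no structure is optimised anew for either level: the geometries are those of B3LYP-D3(BJ)/def2-SVP. The 4-fluorophenyl member's barrier stands at 15.2 kcal/mol and the 3-nitrophenyl member's at 15.9 kcal/mol at B3LYP-D3(BJ)/def2-SVP, a gap of 0.7 kcal/mol: too close to call. At B3LYP-D3(BJ)/def2-TZVP the calculation gives 10.5 kcal/mol for the 4-fluorophenyl member and 11.6 kcal/mol for the 3-nitrophenyl member: the two lie 1.1 kcal/mol apart, and the 4-fluorophenyl member has the lower barrier. The change from B3LYP-D3(BJ)/def2-SVP to B3LYP-D3(BJ)/def2-TZVP moves the 4-fluorophenyl member's barrier by -4.7 kcal/mol and the 3-nitrophenyl member's by -4.3 kcal/mol; the 3-nitrophenyl member's barrier less the 4-fluorophenyl member's makes a gap of +0.7 kcal/mol before the change and of +1.1 kcal/mol after, a move of 0.4 kcal/mol. Among 240 counted pairs that 221 reactions of the class form, a barrier's move has a median size of 4.4 kcal/mol, a gap's move one of 0.3 kcal/mol, and eight of ten gaps move by no more than 1.0 kcal/mol; among the 117 pairs with a called gap at B3LYP-D3(BJ)/def2-SVP the order is the same at B3LYP-D3(BJ)/def2-TZVP for 105, the other way round for none and too close to call for 12; this pair is one of those counted. If a further pair of this class is in question, the gap at B3LYP-D3(BJ)/def2-TZVP is estimated as the gap at B3LYP-D3(BJ)/def2-SVP, plus or minus 1.0 kcal/mol in eight cases of ten; against a gap's 0.3 kcal/mol, a barrier's own median move is 4.4 kcal/mol: twice as much or more; how true either level is lies outside these numbers. This pair's gap moves by 0.4 kcal/mol, within the allowance of 1.0 kcal/mol; the order of the two is too close to call at B3LYP-D3(BJ)/def2-SVP and called at B3LYP-D3(BJ)/def2-TZVP, with the 4-fluorophenyl member the lower.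

How often such an estimate holds was counted on some computed cases of the class; for further cases it may hold less often.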